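`CCC(=O)[C:8]1=[CH:2][O:4][C:9]1(C)C>>CCC(=O)[C:8]([CH:2]=[O:4])=[C:9](C)C`

`C[C:9]1(C)[O:4][CH:2]=[C:8]1C(F)(F)F>>C[C:9](C)=[C:8](C(F)(F)F)[CH:2]=[O:4]`

The pair shown is made of two reactions of a single class: from left to right as drawn, a four-electron ring opening of a 2H-oxete each time.

One group separates the two structures: the propanoyl member has a propanoyl group on C8, and the trifluoromethyl member has a trifluoromethyl group there. On the left-hand side of each reaction stands a four-membered ring with one oxygen and one carbon-carbon double bond. The ring atoms are C8, C2, O4 and C9, in that sequence, and C9 carries two methyl groups. On the right-hand side stands an open chain: C2 and O4 make up an aldehyde group on C8, and C8 is double-bonded to C9. In both members, O4-C9 breaks, O4-C2 rises to a double bond, C8-C9 rises to a double bond, and C2-C8 drops to a single bond. The changed group stands directly on C8, an atom whose bonds change, on each side of the reaction. The propanoyl group is joined to C8 through its carbonyl carbon, the trifluoromethyl group through the carbon that bears its three fluorine atoms. C2 and C9 are both bonded to C8, so the group stands next to each of them.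

The structures of reactants and products were optimised once, at B3LYP-D3(BJ)/def2-SVP, and both levels use them; what is compared throughout is the electronic reaction energy in the gas phase; one definition serves both members: right-hand side less left-hand side, taken between the reactant and the product, each at its lowest located minimum; reaction energies are ranked with their signs, the more negative being the lower, and not ranked at 1.0 kcal/mol or less apart. The propanoyl member has a reaction energy of -13.4 kcal/mol at M06-2X/def2-TZVP, the trifluoromethyl member one of -17.8 kcal/mol: the trifluoromethyl member is lower in reaction energy by 4.4 kcal/mol. Taken at ωB97M-V/def2-TZVP, the reaction energy is -12.9 kcal/mol in the propanoyl member's case and -16.9 kcal/mol in the trifluoromethyl member's; the two differ by 4.0 kcal/mol, with the trifluoromethyl member the lower. The trifluoromethyl member's reaction energy less the propanoyl member's equals the energy of an exchange on paper, in which the trifluoromethyl member's reaction runs forwards and the propanoyl member's backwards. From M06-2X/def2-TZVP to ωB97M-V/def2-TZVP, +0.5 kcal/mol is the shift of the propanoyl member's reaction energy and +0.9 kcal/mol that of the trifluoromethyl member's; the difference reads -4.4 kcal/mol at M06-2X/def2-TZVP and -4.0 kcal/mol at ωB97M-V/def2-TZVP and so changes by 0.4 kcal/mol. From 264 reactions of this class 368 pairs were formed and counted: 0.4 kcal/mol is the median size of a difference's change, 0.3 kcal/mol that of a reaction energy's shift; in eight pairs out of ten the change is 0.8 kcal/mol or less; of 296 pairs with a lower member at M06-2X/def2-TZVP, that member is still the lower at ωB97M-V/def2-TZVP in 280, the other one in none, and the call is too close in 16; this pair is part of that count. For a pair of the class that was not counted, estimate the difference at ωB97M-V/def2-TZVP by the one at M06-2X/def2-TZVP; eight times out of ten the two lie within 0.8 kcal/mol; in 280 of the 296 ranked pairs the lower member stays the same; single reaction energies are shifted no more than differences in this class: 0.3 kcal/mol against 0.4 kcal/mol in the median; the accuracy of either level is not what these counts test. The rule, applied to this pair, misses by 0.4 kcal/mol, within the 0.8 kcal/mol allowed; and the trifluoromethyl member keeps the lower reaction energy from M06-2X/def2-TZVP to ωB97M-V/def2-TZVP.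

How often such an estimate holds was counted on some computed cases of the class; for further cases it may hold less often.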